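Two bonds have to break in `CC(C)=[C:6]1[O:3][C:2](=O)[C@H:9]1c1ccoc1>>CC(C)=[C:6]=[O:3].O=[C:2]=[CH:9]c1ccoc1`: C9-C6 and C2-O3. The step drawn here, read from left to right, is a [2+2] cycloreversion of a 4-alkylidene beta-lactone to two ketenes. These two bonds share no atom. No pair of atoms is newly bonded on the product side; O3-C6, a ring single bond in the reactant, rises to a double bond, and C9-C2 rises to a double bond in the other product. The reactant is a four-membered ring with the atoms in the sequence C6, O3, C2, C9. C6 carries a double bond out of the ring to a carbon bearing two methyl groups. C2 is the carbonyl carbon of the lactone, with its carbonyl oxygen outside the ring. C9 is a stereocentre, carrying one hydrogen and a furan ring, which is attached at a ring carbon with no bond to the furan oxygen. One product is dimethylketene, which holds C6, O3 and the carbon with the two methyl groups. The other product is a ketene built on C2 and C9, with the hydrogen and the furan ring on C9, which is no longer a stereocentre. C6 and C2 each stand in the products as the carbon between two double bonds. A reaction energy is the difference between the separate, relaxed molecules of the two sides; one set of geometries, optimised at B3LYP-D3(BJ)/def2-SVP, serves both levels; the energies are electronic, in the gas phase. At B3LYP/def2-SVP this step's reaction energy is 25.9 kcal/mol; at B3LYP-D3(BJ)/def2-SVP it is 31.4 kcal/mol, a shift of +5.5 kcal/mol. Among the 54 steps counted for this class, shifts run from +3.2 kcal/mol to +5.5 kcal/mol in eight cases of ten, with a median of +3.9 kcal/mol; this step, one of those counted, lies at the upper end of that span. For a further step in this class, add 3.9 kcal/mol to its reaction energy at B3LYP/def2-SVP to estimate the one at B3LYP-D3(BJ)/def2-SVP, allowing 1.6 kcal/mol (how far that span reaches from its median); that margin is on the change of level alone. On this step: 25.9 kcal/mol plus 3.9 kcal/mol gives 29.8 kcal/mol, where B3LYP-D3(BJ)/def2-SVP gives 31.4 kcal/mol; the difference, 1.6 kcal/mol, is inside the margin.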